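The groups on the reacting atoms can be read straight from `CC[C:1]#[N+:7][N-:6]C.COB(OC)[C:3]#[CH:5]>>CC[c:1]1[n:7][n:6](C)[cH:5][c:3]1B(OC)OC`: an ethyl group sits on C1, a methyl group on N6 and a boron atom with two methoxy groups on C3, while C5 carries a hydrogen. One molecule holds a chain of three atoms: C1 is triple-bonded to N7, N7 has a formal positive charge, and N6 at the far end has a formal negative charge. The other molecule is a boronic ester of acetylene, with C3 triple-bonded to C5 at the end of the molecule. The two ends of the chain, C1 and N6, meet the two carbons of that triple bond. C1-C3 forms, tying the ethyl-bearing carbon to the boron-bearing carbon, and N6-C5 forms, tying the methylated nitrogen to the carbon with the hydrogen. C1-N7 and C3-C5, both triple as drawn, are triple no longer in the product. That product is a pyrazole, a new ring of five atoms made up of C1, C3, C5, N6 and N7, and the formal charges on N7 and N6 are gone.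

We have computed 33 reactions of this reaction's class ourselves and counted them into a card (a summary in numbers, counted over reactions of one class); as drawn, each of them is a 1,3-dipolar cycloaddition of a nitrile imine to an alkyne; all of them pair a nitrile imine with a terminal alkyne; for each the path counted is the one that bonds the substituted carbon of the alkyne to the carbon end of the dipole; each holds 10 to 15 non-hydrogen atoms in all. The level is ωB97M-V/def2-TZVP//B3LYP-D3(BJ)/def2-SVP in the gas phase, the energies are electronic, and a barrier counts from the separated molecules. The card's barriers have a median of 5.5 kcal/mol; eight of ten lie between 1.5 kcal/mol and 9.4 kcal/mol. With each member left out in turn, the median of the others misses its barrier by 2.3 kcal/mol on the mean and comes within two kcal/mol for 52% of them. The estimate for this reaction is 5.7 kcal/mol: the median of the members beside it. This reaction's own calculation finds a barrier of 2.7 kcal/mol. This barrier lies inside the span in which eight of ten of the card's barriers lie. The estimate stands 3.0 kcal/mol too high, which is larger than the 2.3 kcal/mol that the card errs by on the mean. At the saddle point, for C1-C3 eight of ten of the card's reactions have 2.32 Å to 2.47 Å, the card estimates 2.36 Å, and the calculation gives 2.50 Å; for N6-C5 eight of ten of the card's reactions have 2.28 Å to 2.45 Å, the card estimates 2.38 Å, and the calculation gives 2.19 Å.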